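`C[C@:2]1(C2CCC2)[CH2:9][C:1](=O)[O:6]1`

Take the bonds C9-C1 and C2-O6, and find them on both sides of this reaction: `C[C@:2]1(C2CCC2)[CH2:9][C:1](=O)[O:6]1>>C[C:2](C1CCC1)=[CH2:9].O=[C:1]=[O:6]`. As drawn, from left to right, this step is a loss of carbon dioxide from a beta-lactone ([2+2] cycloreversion to an alkene). What stands on the left? One molecule, a lactone built on a four-membered ring of three carbons and one oxygen. Follow the atoms round: C2 is joined to C9, C9 to C1, C1 to O6, and O6 back to C2. C1 is the carbonyl carbon, with a second oxygen doubly bonded to it outside the ring, and C9 is a methylene carbon. What sits on C2? A methyl group and a cyclobutyl group, and the drawing marks C2 as a stereocentre. What stands on the right? Two molecules. One is an alkene with C9 as its methylene end; the other is carbon dioxide, with C1 between O6 and the former carbonyl oxygen. Which bonds are gone? C9-C1 breaks and C2-O6 breaks, two bonds in all. Which are new? No pair of atoms is newly joined: C9-C2 rises to a double bond, and O6-C1 rises to a double bond. The two levels differ in how the energy is computed, not in the structures: the geometries are those of B3LYP-D3(BJ)/def2-SVP; electronic energies in the gas phase are used throughout; by reaction energy is meant the difference between the separate, relaxed molecules of the two sides. This step's reaction energy reads -5.8 kcal/mol at M06-2X/def2-TZVP and -4.1 kcal/mol at ωB97M-V/def2-TZVP: a shift of +1.7 kcal/mol. For this class (172 counted steps), the shift has a median of +1.9 kcal/mol, eight of ten from +1.2 kcal/mol to +2.3 kcal/mol; this step is among those counted and lies inside that span. With a further step of this class in hand, its reaction energy at M06-2X/def2-TZVP plus 1.9 kcal/mol stands for the one at ωB97M-V/def2-TZVP, give or take 0.7 kcal/mol, as far as that span reaches from the median; what the margin covers is the shift's spread among the counted steps, not the error of either level. Worked on this step, -5.8 kcal/mol plus 1.9 kcal/mol makes -3.9 kcal/mol, against -4.1 kcal/mol at ωB97M-V/def2-TZVP, a gap of 0.2 kcal/mol, inside the margin.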